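You start from the groups on and next to the reacting atoms, in this reaction as drawn: `CC[C@@H:7]([CH2:8]CC#N)[N+:5](C)(C)[O-:4]>>CC/[CH:7]=[CH:8]\CC#N.C[N:5](C)[OH:4]`. As drawn, from left to right, this step is a Cope elimination. What sits at the nitrogen? N5 carries a formal positive charge and bears two methyl groups, the oxygen O4 with its formal negative charge, and the carbon C7. The reactant is an amine oxide with a cyano group at the end of its carbon chain. What sits at C7? You find an ethyl group, one hydrogen and the neighbour C8, and C7 is a stereocentre as drawn. And at C8? It bears H8, a second hydrogen and a cyanomethyl group. Now, which bonds change? The H8-O4 bond forms, the H8-C8 bond breaks, C7-N5 breaks, and C8-C7 rises to a double bond. What do you get? One product is an alkene: the C7 end of the new double bond bears the ethyl group, the C8 end bears the cyanomethyl group, and each carries one hydrogen. The other is dimethylhydroxylamine, where O4 now bears the former H8 and neither N5 nor O4 has a formal charge. Gas phase, electronic energies, barriers from the reactant at its lowest located minimum; the geometries come from B3LYP-D3(BJ)/def2-SVP. This step's barrier is 16.1 kcal/mol at B3LYP-D3(BJ)/def2-SVP and 26.1 kcal/mol at ωB97M-V/def2-TZVP: it moves by +10.0 kcal/mol. In its class the 81 steps computed alike have a median move of +9.1 kcal/mol; eight of ten of those steps lie between +4.9 kcal/mol and +12.0 kcal/mol: this step lies inside that span. What to allow for on a next step of this class computed alike: 4.2 kcal/mol around the barrier at B3LYP-D3(BJ)/def2-SVP with the class's median added, as in eight of ten or more of these steps. Left as they are, this step's two barriers are 10.0 kcal/mol apart; with the median added the sum reads 25.2 kcal/mol and misses by 0.9 kcal/mol: within the allowance. None of the 81 steps counted is this step.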